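On seeing the structures, the forecaster thought of a dipole adding across a double bond in one step. The drawn molecules allow that reading: `C[N-:1][N+:4]#[C:5]C(F)(F)F` has a chain of three reacting atoms, N1, N4 and C5, with a formal negative charge on N1 and a formal positive charge on N4. The other molecule, `[CH2:7]=[CH:9]C=O`, offers the carbon-carbon double bond C9-C7, with a formyl group on C9. In the product `CN1C[C@H](C=O)C(C(F)(F)F)=N1` these atoms are joined in a five-membered ring.

Which atoms must meet? C5-C9 forms and N1-C7 forms. C5 bears the trifluoromethyl group and N1 a methyl group. C7 is the methylene end of the alkene.

How did the forecaster get to a barrier? The forecaster reasoned that the trifluoromethyl group would pull electron density out of the dipole. It reasoned that the formyl group would do the same to the alkene. With both partners depleted, the forecaster expected only a moderately favourable overlap of the orbitals. It expected a further penalty for bringing two molecules together, and it guessed the free-energy barrier on that footing.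

What did it think of the geometry? The forecaster reasoned that the methyl-bearing nitrogen would be the nucleophilic end and that the methylene carbon would be the electrophilic site of the alkene. It expected the bond to the unsubstituted carbon to be the shorter of the two at the saddle point. The bond to the formyl-bearing carbon should then be the longer one, in the forecaster's view. The forecaster judged that both distances would lie between contact and bond, and it concluded that the transition state would be central.

Now to the calculation, beginning with names: partner A is `C[N-:1][N+:4]#[C:5]C(F)(F)F`, which bears N1, N4 and C5, and partner B is `[CH2:7]=[CH:9]C=O`, which bears C7 and C9. The reacting atoms form a ring of five atoms at the transition state, with the formyl group s-cis to the C9-C7 double bond, and the path has a single stage. The vibration that carries the system across has a single imaginary frequency of 270i cm-1.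

How long is the carbon-carbon contact? The optimised saddle point has C5-C9 at 2.44 Å at the transition state, against C5-C9 at 1.53 Å at the product end of the path. On this distance, the blind forecast of 2.35 Å for C5-C9 at the transition state came out 0.09 Å too short, which counts as a hit.

And the nitrogen-carbon contact? Here the structure shows N1-C7 at 2.29 Å, and the path ends with N1-C7 at 1.47 Å at the product end of the path. The blind forecast of 2.15 Å for N1-C7 at the transition state came out 0.14 Å too short, which counts as a hit.

What does it cost to bring the partners into this shape? A word on conventions is needed at this point: barriers are counted from the separated molecules; unless something else is named they are given in free energy (harmonic, 1 atm), in the gas phase, at ωB97M-V/def2-TZVP//B3LYP-D3(BJ)/def2-SVP. Bending the dipole takes an electronic distortion energy of partner A of 9.7 kcal/mol at B3LYP-D3(BJ)/def2-SVP in the gas phase. The alkene needs an electronic distortion energy of partner B of 3.6 kcal/mol at B3LYP-D3(BJ)/def2-SVP in the gas phase. Against these stands an electronic interaction energy of -14.5 kcal/mol between the two distorted partners at the transition state at B3LYP-D3(BJ)/def2-SVP in the gas phase.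

How high is the barrier? The calculation gives a barrier in free energy (harmonic, 1 atm) above the separated molecules at ωB97M-V/def2-TZVP//B3LYP-D3(BJ)/def2-SVP in the gas phase that comes to 17.4 kcal/mol. For this quantity, the blind forecast of 25.0 kcal/mol for the barrier in free energy (harmonic, 1 atm) above the separated molecules at ωB97M-V/def2-TZVP//B3LYP-D3(BJ)/def2-SVP in the gas phase came out 7.6 kcal/mol too high. The ring closure ends with a -51.0 kcal/mol reaction energy in free energy (harmonic, 1 atm) between the separate, relaxed molecules of the two sides at ωB97M-V/def2-TZVP//B3LYP-D3(BJ)/def2-SVP in the gas phase.

How far have the bonds come at the saddle point? For what follows, the charges are IAO charges and the bond orders are of Wiberg's kind, in the IAO basis, at B3LYP-D3(BJ)/def2-SVP. Bond by bond, C5-C9 stands at 18% of its change in bond order at the transition state, and N1-C7 stands at 24% of its change in bond order. Over the pair, the two forming bonds have made 21% of their change in bond order on average. Concerning the place of the saddle point on the path, the blind forecast that the transition state would be central does not hold: the transition state is early.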